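`[Pd+:6]<-1<-2([c:5]3cc(cc(c3)S(=O)(Nc3ccc(-c4occc4)cc3)=O)Cl)(<-[CH2:3]=[CH:2]2C#N)<-[P:4](C)(C)CC[P:1]1(C)C`

Next to the metal we find the phosphorus atoms P1 and P4, the aryl carbon C5, and the alkene carbons C2 and C3, with a nitrile group on C2. Further out, the aryl ring carries a chlorine and a sulfonamide, and the sulfonamide nitrogen holds a benzene ring bearing a furan. Here is the whole step on the board:

`[Pd+:6]<-1<-2([c:5]3cc(cc(c3)S(=O)(Nc3ccc(-c4occc4)cc3)=O)Cl)(<-[CH2:3]=[CH:2]2C#N)<-[P:4](C)(C)CC[P:1]1(C)C>>[Pd+:6]<-1<-2(<-[P:1](C)(C)CC[P:4]1(C)C)[C@@H:2](C#N)[CH2:3][c:5]12cc(Cl)cc(c1)S(=O)(Nc1ccc(cc1)-c1occc1)=O`

The step is an insertion of an alkene into a bond between cationic palladium and an aryl carbon. At the start Pd6 holds bis(dimethylphosphino)ethane. Both geometries and energies stem from the neural network potential OrbMol v2. The system carries one positive charge, and the counterion was left out. In the drawing C5-C3 forms while Pd6-C3 breaks and Pd6-C5 loosens.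

Now we read the end of the drawing. C3 has become a methylene group between C2 and the aryl carbon C5, while C2 carries hydrogen, the nitrile, C3 and Pd6, which makes it a stereocentre. The sulfonamide, chlorine and furan keep their connections throughout.

The drawing leaves some questions open, and we write them down. Does the alkene begin upright on the metal and need a turn first? The alkene starts near the plane of the other ligands, so no turn from an upright form is in the barrier. Which carbon stands across the metal from which phosphorus? At the start C5 stands across Pd6 from P1, at the end C2 from P4; forms with the ligands rearranged were left out. Does the aryl carbon let go of the metal once C3 is attached? At the end C5 still fills a site on Pd6, and the drawing gives this looser hold as an arrow.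

Next we ask how far the new link has formed at each point. In the first minimum C5-C3 is 2.69 Å, at the saddle point 2.06 Å, in the second minimum 1.52 Å. What is the metal doing with its carbons meanwhile? Pd6-C5 goes from 2.06 Å in the first minimum to 2.14 Å in the transition state. Pd6-C3 goes from 2.34 Å through 2.31 Å at the saddle to 2.73 Å. Pd6-C2 is 2.14 Å at the transition state and 2.09 Å in the second minimum. And what happens within the alkene unit? In the first minimum C2-C3 is 1.36 Å, at the saddle point 1.43 Å, in the second minimum 1.53 Å. We finish the geometry with the chelate. Pd6-P1 passes from 2.36 Å through 2.30 Å at the saddle to 2.23 Å. Pd6-P4 is 2.27 Å in the first minimum, 2.31 Å in the transition state and 2.36 Å in the second minimum.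

OrbMol v2 imitates ωB97M-V/def2-TZVPD, and a small network taught at that level on like steps corrected its electronic energies. With the shapes on the board, we turn to the energies.

Gas-phase electronic energy is meant, measured from the starting minimum, if nothing else is said. The forward step carries a 6.4 kcal/mol barrier in electronic energy. The path began from a single starting conformer. Beside it we write 7.0 kcal/mol as the free energy of activation at 298 K and one atmosphere (low modes after Grimme). Thermal terms were taken from the uncorrected potential. The end lies 26.0 kcal/mol below the start in electronic energy. The free energy of the step at 298 K comes to -25.1 kcal/mol. The last entry on our board is a barrier that comes to 32.4 kcal/mol in electronic energy for the way back.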